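What is the barrier of the step `CCOC(=O)[C:3]#[N+:2][S-:7].Fc1ccc([CH:1]=[O:4])cc1>>CCOC(=O)[C:3]1=[N:2][S:7][O:4][C@H:1]1c1ccc(F)cc1`, and which different numbers can that one word stand for?

In `CCOC(=O)[C:3]#[N+:2][S-:7]`, C3 carries the ethyl ester group and is triply bonded to N2, which bears a positive formal charge; S7, bonded to N2, bears the negative formal charge. In `[O:4]=[CH:1]c1ccc(F)cc1`, C1 holds one hydrogen and a phenyl ring with fluorine para to C1, and O4 is doubly bonded to C1. The product `CCOC(=O)[C:3]1=[N:2][S:7][O:4][C@H:1]1c1ccc(F)cc1` contains a five-membered ring. Two bonds form, C3-C1 and S7-O4. C1-O4 drops to a single bond, and C3-N2, triple as drawn on the left, is double in the product. The step drawn here, read from left to right, is a 1,3-dipolar cycloaddition of a nitrile sulfide to a carbonyl group. This way round is one of two ways in which these two partners could add; calculation alone does not settle which way such partners take in an experiment.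

How high does the saddle point lie above the separated molecules? Which other zero is there to count from? How far does the number move when the level of theory changes on the same geometries? And what does a continuum medium do to it?

Unless something else is named, barriers are counted from the separated molecules and given in electronic energy, in the gas phase, at ωB97M-V/def2-TZVP//B3LYP-D3(BJ)/def2-SVP. For this step the calculation gives a barrier of 14.9 kcal/mol at ωB97M-V/def2-TZVP//B3LYP-D3(BJ)/def2-SVP in the gas phase, in electronic energy, above the separated molecules.

The minimum at the reactant end of the path is a complex of the two partners, and it offers a second zero. The same saddle point also carries a barrier of 20.3 kcal/mol at ωB97M-V/def2-TZVP//B3LYP-D3(BJ)/def2-SVP in the gas phase, in electronic energy, above the complex of the two partners. How far apart do the two zeros lie? Counted from the complex of the two partners the barrier in electronic energy at B3LYP-D3(BJ)/def2-SVP in the gas phase is 7.8 kcal/mol higher than counted from the separated molecules. The depth of the complex is no sharp number here: in a double-zeta basis close partners borrow each other's basis functions, and that lowers both the complex and the transition state by a few kcal/mol against the separated molecules.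

The next variable is the level of theory, and the structures stay fixed while it changes. With the saddle point and the minima on both sides kept as optimised at B3LYP-D3(BJ)/def2-SVP, the barrier in electronic energy above the separated molecules in the gas phase comes to 11.6 kcal/mol at B3LYP-D3(BJ)/def2-SVP, 16.3 kcal/mol at M06-2X/6-311+G(d,p), 17.6 kcal/mol at M06-2X/def2-TZVP, 12.2 kcal/mol at PBE0-D3(BJ)/def2-TZVP and 14.9 kcal/mol at ωB97M-V/def2-TZVP. Taking the level of the geometries as the reference, in electronic energy in the gas phase, the change from B3LYP-D3(BJ)/def2-SVP to M06-2X/6-311+G(d,p)//B3LYP-D3(BJ)/def2-SVP raises the barrier, counted from the separated molecules, by 4.7 kcal/mol. In the same comparison, in electronic energy in the gas phase, the change from B3LYP-D3(BJ)/def2-SVP to M06-2X/def2-TZVP//B3LYP-D3(BJ)/def2-SVP raises the barrier, counted from the separated molecules, by 6.0 kcal/mol. The third comparison is this: in electronic energy in the gas phase, the change from B3LYP-D3(BJ)/def2-SVP to PBE0-D3(BJ)/def2-TZVP//B3LYP-D3(BJ)/def2-SVP moves the barrier, counted from the separated molecules, by 0.6 kcal/mol: the two values count as about the same.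

What remains is the medium around the two molecules. The barrier, counted from the separated molecules, rises by 1.9 kcal/mol on the way from the gas phase into a conductor-like polarizable continuum model of acetonitrile, at B3LYP-D3(BJ)/def2-SVP, in electronic energy. A second treatment of that solvent comes next. The barrier, counted from the separated molecules, rises by 2.8 kcal/mol on the way from the gas phase into the SMD (solvation model based on density) continuum model of acetonitrile, at B3LYP-D3(BJ)/def2-SVP, in electronic energy. The second solvent is treated in the same two ways. The barrier, counted from the separated molecules, rises by 1.1 kcal/mol on the way from the gas phase into a conductor-like polarizable continuum model of toluene, at B3LYP-D3(BJ)/def2-SVP, in electronic energy. The series ends with the other treatment. The barrier, counted from the separated molecules, rises by 2.7 kcal/mol on the way from the gas phase into the SMD (solvation model based on density) continuum model of toluene, at B3LYP-D3(BJ)/def2-SVP, in electronic energy.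

Where does the step lead once the five-membered ring has closed? The step has a reaction energy of -23.2 kcal/mol at ωB97M-V/def2-TZVP//B3LYP-D3(BJ)/def2-SVP in the gas phase, in electronic energy, between the minima at the two ends of the path. The step shows a reaction energy of -7.6 kcal/mol at B3LYP-D3(BJ)/def2-SVP in the gas phase, in electronic energy, between the minima at the two ends of the path.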